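The bonds to be made and broken in `c12ccccc2[n+](c(c(-c2ccc(cc2)Cl)[n+]1[O-])C([O-])=O)[O-:6].C(=C)[CH2:2][Br:3]>>[CH2:2]([O:6][n+]1c2ccccc2[n+]([O-])c(-c2ccc(Cl)cc2)c1C([O-])=O)C=C.[Br-:3]` are O6-C2, which forms, and C2-Br3, which breaks. What happens here is a displacement of halide from an alkyl halide by an anion. The substrate has a six-membered ring with two nitrogens, fused to a benzene ring, and each of these nitrogens bears an oxygen with a negative formal charge. O6 is the oxygen on the nitrogen beside the carbon that holds the carboxylate group; the neighbouring ring carbon holds the chlorophenyl group. C2 is the methylene carbon of the allyl bromide. In the product C2 is bonded to O6, and Br3 stands apart as bromide. How high is the saddle point of this step? And what becomes of that height when the kind of energy or the zero of the count is changed?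

Both energies and geometries come from the neural network potential OrbMol v2. For the figures in this paragraph, values are gas-phase electronic energy, measured from the separated molecules, unless noted. The step has a barrier of 9.8 kcal/mol, in electronic energy, above the separate molecules. How does this figure change when free energy replaces electronic energy? In the treatment of low modes after Grimme, the entropy of each vibration lies between that of a harmonic oscillator and that of a free rotor, and the softer the vibration, the closer it comes to the rotor, while zero-point energy and enthalpy stay harmonic. On the free-energy scale this step has a barrier of 23.1 kcal/mol, in free energy (1 atm, 298 K, low modes after Grimme), above the separate molecules. Between the two kinds of energy, free energy instead of electronic energy lifts the barrier counted from the isolated molecules by 13.3 kcal/mol. The path was traced from one initial conformer.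

A barrier also needs a zero. The two partners may be counted as separated molecules, or as the minimum that they form in contact. This second zero gives the same saddle point a barrier of 21.9 kcal/mol, in electronic energy, above the complex of the two partners. Set side by side, counting from the complex of both partners instead of the separate molecules puts 12.1 kcal/mol on the electronic barrier. On the free-energy scale the second zero yields a barrier of 22.1 kcal/mol, in free energy, above the two partners' complex. The potential was built to copy ωB97M-V/def2-TZVPD.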